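The forecaster had the structures in front of it, the bonds that change, the level and the medium. It had no energy, no length and no bond order from the calculation.

What do the structures show? The step as drawn is `CC[S:2][O:9][CH2:1][C:6]#[C:4]C1CCC1>>CC[S@:2](=[O:9])[C:4](C1CCC1)=[C:6]=[CH2:1]`. On the left, S2 carries an ethyl group and is bonded to O9. O9 is bonded to the methylene carbon C1, C1 is bonded to C6, and C6 is joined by a triple bond to C4. C4 bears a cyclobutyl group, a ring of four carbons. On the right, S2 is bonded to C4 and double bonded to O9, while C4, C6 and C1 form the allene. C4-S2 forms and C1-O9 breaks, and C6-C1 gains double-bond character.

The step drawn here, read from left to right, is a [2,3]-sigmatropic rearrangement of a propargylic sulfenate to an allenyl sulfoxide.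

What could be reasoned from this alone? The forecaster reasoned that a weak sulfur-oxygen single bond would become a very strong sulfur-oxygen double bond. It reasoned that a carbon-sulfur bond in place of a carbon-oxygen bond would add to the drive, mistaking the carbon-oxygen bond for the weaker of the two when it is generally the stronger. The forecaster concluded that the step should be strongly exothermic. It inferred that the transition state should then be early and resemble the reactant.

The forecaster expected C1-O9 to be only moderately stretched at that point. It expected the forming C4-S2 contact to be still long, since bonds to a large atom like sulfur would be long even when fully formed.

The barrier was a separate matter. The forecaster expected the cyclobutyl group on C4 to have a small net effect on it. The forecaster judged the step synchronous and weakly polar. It reasoned that charge separation would play no large part, so the missing solvent should add little to the barrier.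

What does the saddle point look like? In the calculation S2, O9, C1, C6 and C4 form a ring of five atoms there, and the structure has a single imaginary frequency of 278i cm-1. Beyond that, along the path the bonds change in one stage.

How stretched is the old bond? The optimised structures give a C1-O9 distance of 1.43 Å at the reactant end of the path and a C1-O9 distance of 1.96 Å at the transition state. The forecast of 1.95 Å for C1-O9 proved 0.01 Å too short, which counts as a hit.

And the new bond? The calculation sets a C4-S2 distance of 1.85 Å at the product end of the path beside a C4-S2 distance of 2.31 Å at the transition state. The forecast of 2.45 Å for C4-S2 proved 0.14 Å too long, which counts as a hit.

What moves across the saddle point? In the calculation, C4-S2 makes up 30% of the stretching of the two forming and breaking bonds in the imaginary mode. Alongside it, C1-O9 makes up 70% of the stretching of the two forming and breaking bonds in the imaginary mode.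

How far has the electronic change come? Bond orders and charges answer that, and by bond order is meant the Wiberg bond order in the IAO basis, by charge the IAO charge, at B3LYP-D3(BJ)/def2-SVP. The sulfur atom pairs 0.31 e on S2 at the reactant end of the path with 0.68 e on S2 at the transition state. Its oxygen neighbour pairs -0.50 e on O9 at the reactant end of the path with -0.68 e on O9 at the transition state. The saddle point shows C4-S2 with a bond order of 0.39 and C1-O9 with a bond order of 0.42. Around the ring stand C6-C1 with a bond order of 1.46, O9-S2 with a bond order of 1.14 and C4-C6 with a bond order of 2.28. C4-S2 has made 49% of its change in bond order, and C1-O9 has made 56% of its change in bond order. The two forming and breaking bonds have made 52% of their change in bond order on average. The blind forecast that the transition state would be early does not hold: the transition state is central.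

That leaves the energies. The level is PBE0-D3(BJ)/def2-TZVP//B3LYP-D3(BJ)/def2-SVP in the gas phase, the energies are given in electronic energy and a barrier is counted from the reactant at its lowest located minimum, unless something else is named. Over the whole step the calculation has a reaction energy of -6.5 kcal/mol at PBE0-D3(BJ)/def2-TZVP//B3LYP-D3(BJ)/def2-SVP in the gas phase, in electronic energy, between the reactant and the product, each at its lowest located minimum. The climb comes out as an 18.0 kcal/mol barrier at PBE0-D3(BJ)/def2-TZVP//B3LYP-D3(BJ)/def2-SVP in the gas phase, in electronic energy, above the reactant at its lowest located minimum. The blind forecast of 16.0 kcal/mol for the barrier in electronic energy above the reactant at its lowest located minimum at PBE0-D3(BJ)/def2-TZVP//B3LYP-D3(BJ)/def2-SVP in the gas phase proved 2.0 kcal/mol too low, which counts as a hit.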